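In `CCC[N:5]([C:3](C)=O)/[C:7](C)=[N:2]/CC>>CCC/[N:5]=[C:7](\C)[N:2](CC)[C:3](C)=O`, C3-N2 forms and C3-N5 breaks. The step drawn here, read from left to right, is a 1,3-shift of an acyl group between the two nitrogens of an amidine. The reactant is an amidine that carries an acetyl group on one of its nitrogens. N5 is that nitrogen: it is joined by single bonds to a propyl group, to C3 of the acetyl group and to C7. C7 is the central carbon of the amidine, with a methyl group, the single bond to N5 and a double bond to N2. N2 bears an ethyl group and, beyond that double bond, nothing else. C3 is the carbonyl carbon, double-bonded to its oxygen and bearing a methyl group besides its bond to N5. Between N5 and N2 lies C7 alone. In the product `CCC/[N:5]=[C:7](\C)[N:2](CC)[C:3](C)=O`, C3 is bonded to N2, which now bears the ethyl group, the acetyl group and C7, while N5 is left with the propyl group and C7. N5-C7 rises to a double bond and C7-N2 drops to a single bond. The two barriers are taken from the reactant at its lowest located minimum; one level serves throughout, B3LYP-D3(BJ)/def2-SVP, for geometries and harmonic frequencies too; free energies are for an ideal gas at 1 atm, 298.15 K; in this class one molecule passes through the saddle point. The Gibbs free energy of activation is the electronic barrier plus the changes in zero-point energy and thermal enthalpy, plus the entropy term, which is minus the temperature times the change in entropy. This step has an electronic barrier of 29.0 kcal/mol; in free energy it stands at 26.5 kcal/mol: a correction of -2.5 kcal/mol. A lone molecule gives up neither its translation nor much of its rotation on the way up, so the entropy term stays small: -0.6 kcal/mol. Four in five of 78 counted steps of the class show a correction from -2.2 kcal/mol to -0.6 kcal/mol, median -1.4 kcal/mol; this step's correction lies under that range. To estimate a further step of this class, take 1.4 kcal/mol off its electronic barrier and expect to be within 0.8 kcal/mol, as for at least four in five counted steps. Here: 29.0 kcal/mol less 1.4 kcal/mol leaves 27.6 kcal/mol, against 26.5 kcal/mol computed: 1.1 kcal/mol apart, outside the margin.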